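`CC(=O)N(C)[C@@]1(C)C[C@@H:2]2[CH:8]=[CH:9][C@H:5]1[C:4](=O)[O:3]2>>O=[C:4]=[O:3].CC(=O)N(C)[C@@]1(C)C[CH:2]=[CH:8][CH:9]=[CH:5]1`

`CN(C)C(=O)[C@@]1(C)C[C@@H:2]2[CH:8]=[CH:9][C@H:5]1[C:4](=O)[O:3]2>>O=[C:4]=[O:3].CN(C)C(=O)[C@@]1(C)C[CH:2]=[CH:8][CH:9]=[CH:5]1`

The pair shown is made of two reactions of a single class: each time, from left to right as drawn, a retro-Diels-Alder loss of carbon dioxide from the bicyclic adduct of a 2-pyrone and an alkene.

The single change between the two structures is one substituent. On the ring carbon that also bears a methyl group, the acetyl(methyl)amino member carries the acetyl(methyl)amino group, attached through its nitrogen, and the dimethylcarbamoyl member carries the dimethylcarbamoyl group, attached through its carbonyl carbon. Each left-hand side is one bicyclic lactone: a carbocycle of six atoms with one double bond, spanned by a bridge of a carbonyl carbon and a ring oxygen. In both members the bridge links C5 through C4 and O3 to C2, and the ring double bond lies between C8 and C9. Each right-hand side holds two molecules: carbon dioxide, which contains C4 and O3, and a cyclohexadiene that bears the changed group. Two bonds are gone there: C5-C4 breaks and C2-O3 breaks. No new connection between atoms appears. Instead, O3-C4 rises to a double bond, C5-C9 rises to a double bond and C8-C2 rises to a double bond, while C9-C8 drops to a single bond. On the left-hand side the changed group stands on the ring carbon bonded to C5: next to an atom whose bonds change, and one methylene away from C2. On the right-hand side it stands on that same carbon, next to C5, with the methylene between it and C2.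

Right-hand side less left-hand side, taken between the separate, relaxed molecules of the two sides: that is either member's reaction energy; at neither level is a structure relaxed again: reactants and products stand as optimised at B3LYP-D3(BJ)/def2-SVP; the reaction energies compared are electronic ones, for the gas phase; lower means further towards the negative; at 1.0 kcal/mol or less apart, two reaction energies are too close to call.

At M06-2X/def2-TZVP the acetyl(methyl)amino member shows a reaction energy of -0.8 kcal/mol, the dimethylcarbamoyl member one of -6.9 kcal/mol: the dimethylcarbamoyl member is lower in reaction energy by 6.1 kcal/mol.

At ωB97M-V/def2-TZVP the reaction energy of the acetyl(methyl)amino member is 0.7 kcal/mol and that of the dimethylcarbamoyl member -4.8 kcal/mol; the difference comes to 5.5 kcal/mol, and the lower value belongs to the dimethylcarbamoyl member.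

Run the dimethylcarbamoyl member's reaction forwards and the acetyl(methyl)amino member's backwards, on paper: the energy of that exchange is the dimethylcarbamoyl member's reaction energy less the acetyl(methyl)amino member's.

As the level changes, the acetyl(methyl)amino member's reaction energy shifts by +1.5 kcal/mol, the dimethylcarbamoyl member's by +2.1 kcal/mol; that takes the difference from -6.1 kcal/mol to -5.5 kcal/mol: a change of 0.6 kcal/mol.

For this class the count runs over 115 pairs, which draw on 117 reactions: by size, reaction energies shift by 1.5 kcal/mol in the median and differences change by 0.2 kcal/mol; eight in ten differences change by no more than 0.4 kcal/mol; for the 62 pairs that can be ranked at M06-2X/def2-TZVP, the ranking at ωB97M-V/def2-TZVP is the same in 58, reversed in none and too close to call in 4; the pairs counted for the class include this pair.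

In the case of one more pair from this class, take the difference at ωB97M-V/def2-TZVP to be its value at M06-2X/def2-TZVP: within 0.4 kcal/mol of that value eight times out of ten; of the 62 ranked pairs the ranking survives in 58; for a single reaction energy the median shift is 1.5 kcal/mol: at least twice a difference's 0.2 kcal/mol; the accuracy of either level is not what these counts test.

Carried over unchanged, this pair's difference would be off by 0.6 kcal/mol, outside the 0.4 kcal/mol allowed; the ranking is the same both times: the dimethylcarbamoyl member lies lower at M06-2X/def2-TZVP and at ωB97M-V/def2-TZVP.

How often such an estimate holds was counted on some computed cases of the class; for further cases it may hold less often.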